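Which groups sit on or next to the reacting atoms in `C[C:8](C)=[C:9]=O.C[C:7]#[C:3]c1ccoc1>>C[C:8]1(C)[C:9](=O)[C:3](c2ccoc2)=[C:7]1C`? As drawn, from left to right, this step is a [2+2] cycloaddition of a ketene with an alkyne to a cyclobutenone.

In the ketene, C8 carries two methyl groups and a double bond to C9, and C9 carries the oxygen. In the alkyne, C3 and C7 share the triple bond. C7 carries one methyl group. C3 carries a furan ring, attached through a ring carbon that has no bond to the ring oxygen.

Which bonds change, and between which atoms? Two bonds form: C8-C7 joins the ketene carbon bearing the two methyl groups to the alkyne carbon bearing the one methyl group, and C9-C3 joins the ketene carbon bearing the oxygen to the alkyne carbon bearing the furan ring. C8-C9 drops to a single bond. C3-C7, a triple bond in the alkyne, is a double bond in the product.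

What stands next to what in the product? In its four-membered ring, C9 is bonded to C8 and C3, and C7 to C3 and C8. The furan ring and the carbonyl group stand on neighbouring ring atoms, C3 and C9.

The structures are the gas-phase ones throughout, and a solvent model is laid on them in single-point calculations; as its zero a barrier has the separated molecules; barriers are told in electronic energy, at B3LYP-D3(BJ)/def2-SVP. This step has a barrier of 18.7 kcal/mol in the gas phase and one of 16.3 kcal/mol in a conductor-like polarizable continuum model of acetonitrile; the shift with the change of medium is -2.4 kcal/mol. Taking the 80 counted steps of the class together, this change of medium moves the barrier by -1.7 kcal/mol in the median; -3.2 kcal/mol to -0.4 kcal/mol covers eight of ten steps; this step is one of the counted; it lies within that span. If a further step of this class is in question, take 1.7 kcal/mol off the value in the gas phase, and the result estimates that step's barrier in the conductor-like model of acetonitrile, plus or minus 1.5 kcal/mol (so far does the span reach from its median); what the margin covers is the shift's spread among the counted steps, not a model's error; at 1.5 kcal/mol the margin is over half of the median's 1.7 kcal/mol: the rule says which way the barrier shifts rather than how far. Taking this step as the case, 18.7 kcal/mol less 1.7 kcal/mol is 17.0 kcal/mol; the calculation in the conductor-like model of acetonitrile gives 16.3 kcal/mol; the gap, 0.7 kcal/mol, lies inside the margin; without the 1.7 kcal/mol of the rule the gap is 2.4 kcal/mol.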